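My first look goes where the forecaster's first thought went. The forecaster pictured the oxygen-hydrogen unit of the peroxide inserting across the carbon-carbon bond of the three-membered ring, all in one event. I lay the molecules out: `O[OH:5]` and `C[C@H:4]1[CH2:1]O1` give `C[CH2:4]O[CH2:1][O:5]O`. The changes are fixed by the drawing. C4-H5 forms. C1-O5 forms. O5-H5 breaks. C4-C1 breaks. I name the players now: partner A is `O[OH:5]`, which bears O5 and H5, and partner B is `C[C@H:4]1[CH2:1]O1`, which bears C1 and C4.

Now the forecaster's reasoning, step by step. The forecaster reasoned that cutting a carbon-carbon single bond through four centres would be intrinsically costly. It reasoned that opening the small ring should help somewhat. The forecaster thought the migrating hydrogen would travel through a poorly aligned arrangement, and that the oxygen would approach C1 with poor overlap. The forecaster judged the peroxide oxygen a weak nucleophile and its proton only moderately acidic, so it expected no real ionic help. The methyl group on C4 was thought to give only slight support. The barrier should therefore lie above that of an ordinary ring opening. For the geometry, the forecaster expected C1-O5 to be still long at the saddle point. It expected C4-H5 to stand about midway, with the ring bond stretched. The forecaster concluded that the transition state would be central.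

I turn to the calculation. Geometry comes before energy. The reacting atoms C4, C1, O5 and H5 close a ring of four atoms at the saddle point. I start with the hydrogen. The optimised saddle point has a C4-H5 distance of 1.35 Å at the transition state. The forecast of 1.45 Å for C4-H5 is 0.10 Å longer than the calculated value and counts as a hit. The bond it leaves shows an O5-H5 distance of 1.28 Å. Next I ask about the oxygen and its carbon. Here I find a C1-O5 distance of 2.25 Å. On that contact, the forecast of 2.00 Å for C1-O5 is 0.25 Å shorter than the calculated value. The ring bond itself stands at a C4-C1 distance of 1.93 Å.

How far has each bond come? I need a convention: charges are IAO charges and bond orders are Wiberg bond orders in the IAO basis, at B3LYP-D3(BJ)/def2-SVP. I go bond by bond. C4-C1 has made 68% of its change in bond order at the transition state. O5-H5 has made 58% of its change in bond order. C4-H5 has made 50% of its change in bond order. C1-O5 has made 33% of its change in bond order. Then the mean: on average the four forming and breaking bonds stand at 52% of their change in bond order. As to where the saddle point lies on the path, the blind forecast that the transition state would be central holds: the transition state is central.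

The motion at the top interests me too. The saddle point carries a single imaginary frequency of 1727i cm-1. In that mode, of the stretching of the four forming and breaking bonds in the imaginary mode, O5-H5 makes up 51%, and of the stretching of the four forming and breaking bonds in the imaginary mode, C4-H5 makes up 48%.

Only the height is left. I fix the terms: what follows is electronic energy at M06-2X/def2-TZVP on geometries from B3LYP-D3(BJ)/def2-SVP in the gas phase wherever nothing else is named, with each barrier counted from the separated molecules. What does bending each molecule cost? The 31.4 kcal/mol of electronic energy to distort partner A, the 50.3 kcal/mol of electronic energy to distort partner B and the electronic interaction energy of -19.3 kcal/mol between them add up to the barrier of 62.4 kcal/mol in electronic energy above the separated molecules at B3LYP-D3(BJ)/def2-SVP in the gas phase. Finally I take the level that the barrier question was posed at. The computed result is a barrier in electronic energy above the separated molecules at M06-2X/def2-TZVP//B3LYP-D3(BJ)/def2-SVP in the gas phase that comes to 74.0 kcal/mol. The blind forecast of 62.0 kcal/mol for the barrier in electronic energy above the separated molecules at M06-2X/def2-TZVP//B3LYP-D3(BJ)/def2-SVP in the gas phase lies 12.0 kcal/mol under the calculated value.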